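What does the step `O=[C:5]=[CH:2]F.C1[CH:7]=[CH:1]1>>O=[C:5]1[C@H:2](F)[C@H:1]2C[C@@H:7]12` do to its atoms, and how far apart do its two reaction energies lie?

The step drawn here, read from left to right, is a [2+2] cycloaddition of a ketene with an alkene to a cyclobutanone.

Let us start with what stands on the reacting atoms. In the ketene `O=[C:5]=[CH:2]F`, C2 carries a fluorine and one hydrogen, and its double bond runs to C5, the carbon that bears the oxygen. C5 has no hydrogen. The partner `[CH:1]1=[CH:7]C1` is cyclopropene, a three-membered ring with one methylene carbon. Its double bond joins C7 and C1, and each of these two carbons bears one hydrogen. The product side holds one molecule, `O=[C:5]1[C@H:2](F)[C@H:1]2C[C@@H:7]12`, in which a four-membered ring and a three-membered ring share one edge. C2-C1 forms at the fluorine-bearing carbon, and C5-C7 forms at the carbonyl carbon. C2-C5 drops to a single bond, and C7-C1 drops to a single bond. C2, C1 and C7 are drawn as stereocentres in the product.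

The class is one in which two molecules become one; a reaction energy here is the product side's energy less the reactant side's, taken between the separate, relaxed molecules of the two sides; everything here is at B3LYP-D3(BJ)/def2-SVP in the gas phase, the geometries and harmonic frequencies too. For this step the calculation gives a reaction energy of -66.5 kcal/mol in electronic energy and of -61.2 kcal/mol with zero-point energy: its correction is +5.3 kcal/mol. The correction is a change in zero-point energy, the energy that every vibration keeps even at absolute zero: two molecules end as one, so free motion has turned into further vibrations, and the product side holds more zero-point energy. Over 22,029 computed steps of every class in which two molecules become one (up to 28 non-hydrogen atoms), around a median of +4.5 kcal/mol, four in five of the corrections lie from +3.4 kcal/mol to +5.6 kcal/mol; for a step whose class is not counted, that gives: electronic reaction energy plus 4.5 kcal/mol, margin 1.1 kcal/mol. That count is mostly of cycloadditions, though, and a whole class of any kind can lie outside its margin. Set apart as this class, 85 counted steps show a median correction of +4.1 kcal/mol, with +3.5 kcal/mol to +5.0 kcal/mol for four in five; the step told here stands over that range. The reaction energy with zero-point energy of a further step of this class is estimated by its electronic reaction energy plus 4.1 kcal/mol, the margin being 0.9 kcal/mol, that range's farthest reach from its median; both margins are on the correction between the two kinds of energy, neither on the level's own error. The coarser rule, worked on this step, gives -62.0 kcal/mol where the calculation has -61.2 kcal/mol: 0.8 kcal/mol apart, inside the coarser rule's margin of 1.1 kcal/mol. By the class's rule the estimate is -66.5 kcal/mol plus 4.1 kcal/mol, or -62.4 kcal/mol: a gap of 1.2 kcal/mol to the computed -61.2 kcal/mol, outside that rule's margin of 0.9 kcal/mol; on this step the rule by the count of molecules is the closer of the two.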